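Let us put the step on the board: `CC(=O)[N-:7]/[N+:5](C)=[N:9]/C(F)(F)F.C[CH:6]=[CH2:2]>>CC(=O)[N:7]1[N:5](C)[N:9](C(F)(F)F)[CH2:2][C@@H:6]1C`. On the left-hand molecule the acetyl group sits on N7, which carries the formal negative charge; a methyl group sits on the middle atom N5, which carries the formal positive charge; and the trifluoromethyl group sits on N9. In the alkene, C6 carries a methyl group and C2 is a methylene end. The step drawn here, read from left to right, is a 1,3-dipolar cycloaddition of an azimine to an alkene. The new bonds are N9-C2 and N7-C6, so a ring of five atoms closes, while N9-N5 and C2-C6 each drop to a single bond. The transition state on our board is the endo one.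

That gives us one saddle point and several ways of quoting its height. How high is the barrier in each kind of energy? And from what do we count it?

What follows is electronic energy at ωB97M-V/def2-TZVP on geometries from B3LYP-D3(BJ)/def2-SVP in the gas phase wherever nothing else is named, with each barrier counted from the separated molecules. On that footing the calculation finds a 12.8 kcal/mol barrier in electronic energy above the separated molecules at ωB97M-V/def2-TZVP//B3LYP-D3(BJ)/def2-SVP in the gas phase.

Now we walk through the kinds of energy. Zero-point energy enters with a 14.5 kcal/mol barrier in electronic energy with zero-point energy above the separated molecules at ωB97M-V/def2-TZVP//B3LYP-D3(BJ)/def2-SVP in the gas phase. For enthalpy we write down a 13.7 kcal/mol barrier in enthalpy above the separated molecules at ωB97M-V/def2-TZVP//B3LYP-D3(BJ)/def2-SVP in the gas phase. Free energy with harmonic modes comes next, at a 27.7 kcal/mol barrier in free energy (harmonic, 1 atm) above the separated molecules at ωB97M-V/def2-TZVP//B3LYP-D3(BJ)/def2-SVP in the gas phase.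

In the treatment of low modes after Grimme, each vibration's entropy lies between that of a harmonic oscillator and that of a free rotor, the softer vibrations sitting closer to the rotor, while zero-point energy and enthalpy stay harmonic. With low modes handled that way, we have a 27.9 kcal/mol barrier in free energy (low modes after Grimme, 1 atm) above the separated molecules at ωB97M-V/def2-TZVP//B3LYP-D3(BJ)/def2-SVP in the gas phase.

Then we turn to the standard state, and the harmonic treatment comes to a 25.8 kcal/mol barrier in free energy (harmonic, 1 M) above the separated molecules at ωB97M-V/def2-TZVP//B3LYP-D3(BJ)/def2-SVP in the gas phase. On that standard state, the treatment after Grimme comes to a 26.0 kcal/mol barrier in free energy (low modes after Grimme, 1 M) above the separated molecules at ωB97M-V/def2-TZVP//B3LYP-D3(BJ)/def2-SVP in the gas phase.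

From where is all this counted? Every barrier so far starts at the separated molecules. The two partners also form a complex, and from that zero the calculation has a 16.0 kcal/mol barrier in electronic energy above the complex of the two partners at ωB97M-V/def2-TZVP//B3LYP-D3(BJ)/def2-SVP in the gas phase. Keeping the complex as our zero, we write a 21.2 kcal/mol barrier in free energy (harmonic, 1 M) above the complex of the two partners at ωB97M-V/def2-TZVP//B3LYP-D3(BJ)/def2-SVP in the gas phase. With low modes after Grimme, the complex as zero carries a 19.4 kcal/mol barrier in free energy (low modes after Grimme, 1 M) above the complex of the two partners at ωB97M-V/def2-TZVP//B3LYP-D3(BJ)/def2-SVP in the gas phase.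

How far apart do the two starting points lie? Counted from the complex of the two partners the barrier in electronic energy at B3LYP-D3(BJ)/def2-SVP in the gas phase is 6.2 kcal/mol higher than counted from the separated molecules. One caution: in a basis of this size each partner borrows the other's basis functions once the two are close, which lowers the complex and the transition state by a few kcal/mol against the separated molecules (basis-set superposition).

Where does the step lead? The path has a reaction energy in electronic energy between the minima at the two ends of the path at B3LYP-D3(BJ)/def2-SVP in the gas phase that comes to -36.2 kcal/mol. We close on a reaction energy in electronic energy between the minima at the two ends of the path at ωB97M-V/def2-TZVP//B3LYP-D3(BJ)/def2-SVP in the gas phase that comes to -41.4 kcal/mol.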